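`C[c:5]1[n:1][n:9][cH:4][n:2][n:6]1.C[CH:10]=[CH2:3]>>C[C@:5]12[N:1]=[N:9][C@H:4]([N:2]=[N:6]1)[CH2:3][C@@H:10]2C`

`C[c:5]1[n:1][n:9][cH:4][n:2][n:6]1.O=[N+]([O-])[CH:10]=[CH2:3]>>C[C@:5]12[N:1]=[N:9][C@H:4]([N:2]=[N:6]1)[CH2:3][C@@H:10]2[N+](=O)[O-]`

The two reactions drawn here belong to one class: read from left to right, each is a Diels-Alder reaction of an azine with an alkene or allene.

One group separates the two structures: the methyl member has a methyl group on C10, and the nitro member has a nitro group on that same atom. Everything else is shared. The azine in both is a tetrazine, a six-membered ring of four nitrogens, N1, N9, N2 and N6, and two carbons, C5 and C4. C5 carries a methyl group of its own and C4 carries a hydrogen. The alkene is propene in the methyl member and nitroethene in the nitro member. Its double bond joins C10 to C3, and C3 is a methylene end. In both members two bonds form: C5-C10 and C4-C3. C10-C3 drops to a single bond. In the ring, C5-N1, C5-N6, N2-C4 and N9-C4 drop to single bonds, while N1-N9 and N6-N2 rise to double bonds. No atom leaves either molecule as drawn, and no bond breaks outright. The changed group sits directly on C10, an atom that gains a bond. Each product is a bicyclic cage with C5 and C4 as bridgeheads, joined by three two-atom bridges: N1-N9, N6-N2 and C10-C3.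

The geometries come from B3LYP-D3(BJ)/def2-SVP for both levels; for either member a barrier is the height above the separated molecules; the barriers are told in electronic energy, in the gas phase; two barriers that lie 1.0 kcal/mol or less apart count as too close to call. At B3LYP-D3(BJ)/def2-SVP the calculation gives 9.7 kcal/mol for the methyl member and 10.6 kcal/mol for the nitro member; the gap, 0.9 kcal/mol, is too close to call. The methyl member comes to a barrier of 13.7 kcal/mol at ωB97M-V/def2-TZVP, the nitro member to one of 15.3 kcal/mol; the gap is 1.6 kcal/mol, and the lower barrier is the methyl member's. The methyl member's barrier moves by +4.0 kcal/mol from B3LYP-D3(BJ)/def2-SVP to ωB97M-V/def2-TZVP, the nitro member's by +4.7 kcal/mol; with its sign, as the nitro member's barrier less the methyl member's, the gap reads +0.9 kcal/mol and then +1.6 kcal/mol: a move of 0.7 kcal/mol. Among 406 counted pairs that 314 reactions of the class form, a gap moves by 0.6 kcal/mol in the median where a barrier moves by 4.0 kcal/mol (sizes alone), and by 1.5 kcal/mol or less in eight pairs of ten; 254 of the pairs have a gap that is called at B3LYP-D3(BJ)/def2-SVP: at ωB97M-V/def2-TZVP the order is kept in 202 of these, turned round in 7 and too close to call in 45; this pair is among those counted. Turning to a further pair of the class, the estimate of the gap at ωB97M-V/def2-TZVP is the gap at B3LYP-D3(BJ)/def2-SVP, to within 1.5 kcal/mol in eight cases of ten; against a gap's 0.6 kcal/mol, a barrier's own median move is 4.0 kcal/mol: twice as much or more; none of these numbers says how accurate either level is. Here the gap moves by 0.7 kcal/mol and so lies within the 1.5 kcal/mol that eight of ten keep; and an order that cannot be called at B3LYP-D3(BJ)/def2-SVP is called at ωB97M-V/def2-TZVP: the lower barrier is the methyl member's.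

How often such an estimate holds was counted on some computed cases of the class; for further cases it may hold less often.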